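Let us start with what the forecaster had on the board and what it lacked. It had the two drawn enols, the drawn product, the list of bonds that change, and the name of the method. It had no energy, no geometry, no orbital, no charge. We write the reaction as `O[CH:6]=[CH2:8].C[C:1](C)=[CH:5]O>>C[C:1]1(C)[C@@H:6](O)[CH2:8][C@H:5]1O`. To fix names, partner A is `C[C:1](C)=[CH:5]O`, which bears C1 and C5, and partner B is `[CH2:8]=[CH:6]O`, which bears C6 and C8. Each partner carries a hydroxyl group on one end of its carbon-carbon double bond: on C5 in partner A, on C6 in partner B. C1 bears two methyl groups and C8 is a methylene end. In the product a four-membered carbon ring has closed. C1-C6 forms and C5-C8 forms, while C1-C5 drops to a single bond and C6-C8 drops to a single bond.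

Now the reasoning from the structures alone. The forecaster reasoned that a thermal closure of two alkenes through four centres has no good orbital route, so it expected a costly climb. It thought that each hydroxyl oxygen pushes density onto the remote carbon, so that C1 and C8 would be the nucleophilic ends and C5 and C6 the electrophilic ones. Each new bond would then pair a nucleophilic carbon with an electrophilic one, and the forecaster argued that this match should bring the climb down from that of bare alkenes. The forecaster judged that the two methyl groups would encumber C1, so C1-C6 should still be long at the saddle point. It expected C5-C8, made from the open methylene end, to be the tighter contact there. The forecaster assumed that a ring product released with little energy should put the saddle point in the middle of the path.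

We turn to the optimised saddle point, where the reacting atoms form a ring of four. Here the path runs in one stage, and the structure carries a single imaginary frequency of 899i cm-1. We look at the contact to the dimethyl carbon and find a C1-C6 distance of 2.08 Å at the transition state. The forecast of 2.50 Å for C1-C6 is 0.42 Å longer than the calculated value. At the other corner of the ring the optimised structure has a C5-C8 distance of 2.32 Å. For this contact, the forecast of 2.00 Å for C5-C8 is 0.32 Å shorter than the calculated value.

How far have the bonds come? A word on terms: by bond order is meant the Wiberg bond order in the IAO basis, by charge the IAO charge, at B3LYP-D3(BJ)/def2-SVP. On that scale C1-C6 stands at 42% of its change in bond order at the transition state, and C5-C8 stands at 23% of its change in bond order. We also note that the two forming bonds have made 32% of their change in bond order on average. Where the saddle point sits on the path: the blind forecast that the transition state would be central does not hold: the saddle point is early.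

What do the partners pay to get there? Before any energy goes on the board, the convention: what follows is electronic energy at M06-2X/def2-TZVP on geometries from B3LYP-D3(BJ)/def2-SVP in the gas phase wherever nothing else is named, with each barrier counted from the complex of the two partners. Splitting the climb into its parts, the 10.2 kcal/mol of electronic energy to distort partner A, the 42.5 kcal/mol of electronic energy to distort partner B and the electronic interaction energy of 5.6 kcal/mol between them add up to the barrier of 58.3 kcal/mol in electronic energy above the separated molecules at B3LYP-D3(BJ)/def2-SVP in the gas phase. The charge moves as well, for partner A has given up 0.21 e of charge at the transition state. For the whole step the computed profile has a reaction energy in electronic energy between the minima at the two ends of the path at M06-2X/def2-TZVP//B3LYP-D3(BJ)/def2-SVP in the gas phase that comes to -13.0 kcal/mol.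

How high is the climb itself? The calculation arrives at a barrier of 69.8 kcal/mol in electronic energy above the complex of the two partners at M06-2X/def2-TZVP//B3LYP-D3(BJ)/def2-SVP in the gas phase. Set against that number, the blind forecast of 35.0 kcal/mol for the barrier in electronic energy above the complex of the two partners at M06-2X/def2-TZVP//B3LYP-D3(BJ)/def2-SVP in the gas phase lies 34.8 kcal/mol under the calculated value.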